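The groups at the reacting atoms can be read off the drawn reaction: `CC(C)(c1ccc([N+](=O)[O-])cc1)[CH:3]=[O+:8][BH3-:7]>>CC(C)(c1ccc([N+](=O)[O-])cc1)[CH2:3][O:8][BH2:7]`. As drawn, from left to right, this step is a hydride shift from boron to carbon in the Lewis adduct of a borane and a carbonyl compound.

The reactant, `[BH3-:7][O+:8]=[CH:3]C(C)(C)c1ccc([N+](=O)[O-])cc1`, is one molecule with three reacting heavy atoms in a row: C3, O8 and B7. C3 is the carbonyl carbon of an aldehyde. It bears one hydrogen of its own, a double bond to O8, and a bond to a quaternary carbon. That quaternary carbon holds two methyl groups and a six-membered benzene ring, and the ring carries a nitro group para to the quaternary carbon. O8 has two neighbours, C3 and B7, and is drawn with a formal positive charge. B7 is drawn with a formal negative charge and bears three hydrogens. One of these is H7, the named hydrogen; the other two stay on B7 throughout the step.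

Between the two sides of the arrow, the H7-C3 bond forms and the B7-H7 bond breaks. C3 and B7 are not bonded to each other in the drawing; they are linked through O8. In the same step, C3-O8 drops to a single bond. B7-O8 is drawn as a single bond on both sides. The two methyl groups, the benzene ring and the nitro group keep the connections they have in the reactant.

The product, `[BH2:7][O:8][CH2:3]C(C)(C)c1ccc([N+](=O)[O-])cc1`, has H7 as a new substituent on C3, which now bears two hydrogens and a single bond to O8. O8 and B7 carry no formal charge in this structure, and B7 bears two hydrogens and O8.

Both barriers are electronic energies in the gas phase, counted from the reactant at its lowest located minimum, on geometries from B3LYP-D3(BJ)/def2-SVP. The barrier of this step: 14.7 kcal/mol at B3LYP-D3(BJ)/def2-SVP; 14.1 kcal/mol at B3LYP-D3(BJ)/def2-TZVP; the move, -0.6 kcal/mol. For that change the class's median is -0.8 kcal/mol over 120 steps computed alike; eight of ten lie between -1.4 kcal/mol and -0.3 kcal/mol; this step lies inside that span. Add the class's median to a barrier at B3LYP-D3(BJ)/def2-SVP: in eight of ten or more of these steps the sum lay within 0.6 kcal/mol of the barrier at B3LYP-D3(BJ)/def2-TZVP; on a next step of the class allow for as much. For this step too the sum came within the allowance: 13.9 kcal/mol, 0.2 kcal/mol from its barrier at B3LYP-D3(BJ)/def2-TZVP; without the median added the miss is 0.6 kcal/mol; this step is one of the 120 steps counted.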